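Start with what sits on the reacting atoms in the drawing: `COC(=O)[c:2]1o[cH:1][cH:3][cH:5]1.C/[N:9]=[CH:6]/c1ccoc1>>COC(=O)[C@@:2]12O[C@@H:1]([CH:3]=[CH:5]1)[N:9](C)[C@H:6]2c1ccoc1`. What do you see? C2 of the first furan ring carries the ester group and stands next to the ring oxygen. C1, on the far side of that oxygen, carries only hydrogen. In the imine, N9 carries a methyl group and C6 carries a second furan ring. As drawn, from left to right, this step is a hetero-Diels-Alder reaction of a diene with a heterodienophile.

Which bonds change? C2-C6 forms and C1-N9 forms. C2-C5, C3-C1 and C6-N9 each drop to a single bond, and C5-C3 rises to a double bond. The ring oxygen ends up as a bridge between C1 and C2.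

How hard should this be? The forecaster reasoned that the furan should be a poor diene because its ring has to give up a stable bonding arrangement. It thought the ester on C2 would make it poorer still. The neutral imine was expected to be only a modest partner. The forecaster concluded that the climb would be hard. Trading two pi bonds for two sigma bonds should release energy. The forecaster expected the lost ring stabilisation, the bridged skeleton and the weak new carbon-nitrogen bond to take much of that back. It expected the step to end downhill all the same.

Unless something else is named, barriers are counted from the separated molecules and given in electronic energy, in the gas phase, at ωB97M-V/def2-TZVP//B3LYP-D3(BJ)/def2-SVP. So how high is the saddle point? The calculation finds a 30.6 kcal/mol barrier above the separated molecules, in electronic energy at ωB97M-V/def2-TZVP//B3LYP-D3(BJ)/def2-SVP in the gas phase. The blind forecast of 29.0 kcal/mol for the barrier in electronic energy above the separated molecules at ωB97M-V/def2-TZVP//B3LYP-D3(BJ)/def2-SVP in the gas phase proved 1.6 kcal/mol too low, which counts as a hit.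

Now the kinds of energy. The zero-point correction gives a 31.6 kcal/mol barrier above the separated molecules, in electronic energy with zero-point energy at ωB97M-V/def2-TZVP//B3LYP-D3(BJ)/def2-SVP in the gas phase. Enthalpy comes to a 31.1 kcal/mol barrier above the separated molecules, in enthalpy at ωB97M-V/def2-TZVP//B3LYP-D3(BJ)/def2-SVP in the gas phase. Next stands a 45.4 kcal/mol barrier above the separated molecules, in free energy (harmonic, 1 atm) at ωB97M-V/def2-TZVP//B3LYP-D3(BJ)/def2-SVP in the gas phase. With the other standard state you get a 43.5 kcal/mol barrier above the separated molecules, in free energy (harmonic, 1 M) at ωB97M-V/def2-TZVP//B3LYP-D3(BJ)/def2-SVP in the gas phase.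

What is the treatment of low modes after Grimme? Each vibration's entropy is placed between that of a harmonic oscillator and that of a free rotor, the softer the vibration the closer to the rotor, while zero-point energy and enthalpy stay harmonic. This treatment brings a 46.3 kcal/mol barrier above the separated molecules, in free energy (low modes after Grimme, 1 atm) at ωB97M-V/def2-TZVP//B3LYP-D3(BJ)/def2-SVP in the gas phase. Its companion on the other standard state is a 44.4 kcal/mol barrier above the separated molecules, in free energy (low modes after Grimme, 1 M) at ωB97M-V/def2-TZVP//B3LYP-D3(BJ)/def2-SVP in the gas phase.

And the level of theory? Keeping the structures of the saddle point and of the minima on both sides as B3LYP-D3(BJ)/def2-SVP gave them, the barrier in electronic energy above the separated molecules in the gas phase is 26.2 kcal/mol at B3LYP-D3(BJ)/def2-SVP, 31.3 kcal/mol at B3LYP-D3(BJ)/def2-TZVP, 28.5 kcal/mol at M06-2X/6-311+G(d,p), 27.6 kcal/mol at M06-2X/6-31G(d) and 30.6 kcal/mol at ωB97M-V/def2-TZVP. Now set each against the geometry's own level. Staying with the same functional, from B3LYP-D3(BJ)/def2-SVP to B3LYP-D3(BJ)/def2-TZVP//B3LYP-D3(BJ)/def2-SVP the barrier, counted from the separated molecules, rises by 5.1 kcal/mol; both barriers are in electronic energy in the gas phase. Turning to the other functional, from B3LYP-D3(BJ)/def2-SVP to M06-2X/6-311+G(d,p)//B3LYP-D3(BJ)/def2-SVP the barrier, counted from the separated molecules, rises by 2.3 kcal/mol; both barriers are in electronic energy in the gas phase. With its second basis set, from B3LYP-D3(BJ)/def2-SVP to M06-2X/6-31G(d)//B3LYP-D3(BJ)/def2-SVP the barrier, counted from the separated molecules, rises by 1.4 kcal/mol; both barriers are in electronic energy in the gas phase.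

Where does the step lead? The path spans a reaction energy of 8.9 kcal/mol between the minima at the two ends of the path, in electronic energy at ωB97M-V/def2-TZVP//B3LYP-D3(BJ)/def2-SVP in the gas phase. The geometry's level gives a reaction energy of 17.1 kcal/mol between the minima at the two ends of the path, in electronic energy at B3LYP-D3(BJ)/def2-SVP in the gas phase. A second count gives a reaction energy of 1.2 kcal/mol between the separate, relaxed molecules of the two sides, in electronic energy at ωB97M-V/def2-TZVP//B3LYP-D3(BJ)/def2-SVP in the gas phase. The blind forecast of -8.0 kcal/mol for the reaction energy in electronic energy between the separate, relaxed molecules of the two sides at ωB97M-V/def2-TZVP//B3LYP-D3(BJ)/def2-SVP in the gas phase proved 9.2 kcal/mol too low.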